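`CCOC(=O)[C:7]1=[C:8](C)[CH2:2][N:5]=[N:6][CH2:9]1>>CCOC(=O)[C:7]([C:8](C)=[CH2:2])=[CH2:9].[N:5]#[N:6]`

`COC(=O)C[C:7]1=[C:8](C)[CH2:2][N:5]=[N:6][CH2:9]1>>COC(=O)C[C:7]([C:8](C)=[CH2:2])=[CH2:9].[N:5]#[N:6]`

As drawn, from left to right, either reaction is a retro-Diels-Alder loss of dinitrogen from a 3,6-dihydropyridazine to a diene.

The single change between the two structures is the group on C7: the ethoxycarbonyl member carries an ethyl ester bonded to C7 through its carbonyl carbon, and the (methoxycarbonyl)methyl member carries a methyl ester bonded to C7 through a methylene carbon. The rest of the two reactants is identical as drawn. Each reactant is a six-membered ring of C7, C8, C2, N5, N6 and C9, with a double bond between N5 and N6 and another between C7 and C8; C2 and C9 are ring methylene carbons, and C8 bears a methyl group. In both reactions two bonds break, C2-N5 and C9-N6, and no bond forms between atoms that were unbonded. C2-C8 and C7-C9 each rise to a double bond, C8-C7 drops to a single bond, and N5-N6 becomes a triple bond. The varied group therefore sits on an atom of the changing carbon framework that is no end of a breaking bond, next to C9, one end of the breaking C9-N6 bond. The products are dinitrogen and an open-chain diene that keeps the methyl group on C8 and the varied group on C7.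

Every barrier below is computed at B3LYP-D3(BJ)/def2-SVP in the gas phase; a gap is called only where it is larger than 1.0 kcal/mol; the zero of both barriers is the reactant at its lowest located minimum; one set of geometries, from B3LYP-D3(BJ)/def2-SVP, serves both kinds of energy, and the harmonic frequencies come from there too; the zero-point-corrected energy is the electronic energy plus the zero-point energy of the harmonic vibrations. In electronic energy, the ethoxycarbonyl member has a barrier of 11.1 kcal/mol and the (methoxycarbonyl)methyl member one of 12.1 kcal/mol, a gap of 1.0 kcal/mol: too close to call. In the zero-point-corrected energy the barrier is 9.4 kcal/mol for the ethoxycarbonyl member and 10.6 kcal/mol for the (methoxycarbonyl)methyl member; the ethoxycarbonyl member's is the lower by 1.2 kcal/mol. Between electronic energy and the zero-point-corrected energy the two barriers move by -1.7 kcal/mol (the ethoxycarbonyl member) and -1.5 kcal/mol (the (methoxycarbonyl)methyl member); the gap, the (methoxycarbonyl)methyl member's barrier less the ethoxycarbonyl member's, goes from +1.0 kcal/mol to +1.2 kcal/mol: a move of 0.2 kcal/mol. Among 315 counted pairs that 253 reactions of the class form, a gap moves by 0.1 kcal/mol in the median where a barrier moves by 1.8 kcal/mol (sizes alone), and by 0.3 kcal/mol or less in eight pairs of ten; where the gap is called in electronic energy, in 144 pairs, the order holds in the zero-point-corrected energy in 131, turns in none and is too close to call in 13; this pair is among those counted. Turning to a further pair of the class, what the gap is in electronic energy serves as the estimate in the zero-point-corrected energy, and 0.3 kcal/mol is what eight of ten keep within; a single barrier is another matter: its median move, 1.8 kcal/mol, is at least twice the gap's, 0.1 kcal/mol; none of these numbers says how accurate the harmonic treatment is. With 0.2 kcal/mol, the move of this pair's gap lies within the 0.3 kcal/mol that eight of ten keep; in electronic energy the two are too close to call; in the zero-point-corrected energy the ethoxycarbonyl member has the lower barrier.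

How often such an estimate holds was counted on some computed cases of the class; for further cases it may hold less often.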